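The forecaster could see the drawn structures of the substrate and the acrylonitrile, and it could see which bonds change. It could see no number of the calculation, neither an energy nor a length. The step as drawn, with labels on the reacting atoms, is `C1C[C@@H](NC)C=C/C1=C/[C@@H](C(N[CH:7]/[CH:9]=[C:2]1\CC[C@H](C=C1)NC(=O)C)=O)NC(=O)C.N#C[CH:6]=[CH2:8]>>N([C@@H:7]([CH2:8][CH:6]C#N)/[CH:9]=[C:2]1/C=C[C@H](NC(C)=O)CC1)C([C@@H](NC(C)=O)/C=C1\CC[C@@H](NC)C=C1)=O`.

The drawing shows an addition of a carbon radical to an alkene with an acceptor group.

What does the drawing itself offer? The substrate carries its radical centre at C7, which bears the amide nitrogen and is joined to C9. C9 is joined by a double bond to C2, a member of a six-membered ring. In the acrylonitrile, C6 bears the cyano group and C8 is the methylene end. C7-C8 is the one bond that forms, and it joins the substrate to that methylene end. C8-C6 becomes single, and the product carries its radical centre on C6, next to the cyano group. C7-C9 and C9-C2 are drawn the same on both sides.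

What might the radical at C7 do for the barrier? The forecaster pictured the spin as spread from C7 through C9 and C2 into the ring alkene, with extra donation from the nitrogen lone pair. It reasoned that this radical would be electron-rich and the acrylonitrile electron-poor. The forecaster thought that this match of polarity should lower the barrier through charge transfer into the alkene.

What might pull the other way? The forecaster argued that forming the bond would sacrifice all of that delocalisation. It reasoned that the gain from the new carbon-carbon bond would then be much smaller than for a simple alkyl radical. The forecaster concluded that the barrier should be clearly higher than for alkyl radicals.

And the forming bond at the transition state? The forecaster expected a weakly exothermic step and a stabilised radical. It judged that these two features would make C7-C8 slightly shorter there than in very exothermic additions.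

What is the barrier, then? Barriers count from the complex of the two partners, as gas-phase electronic energy. The neural network potential OrbMol v2 supplied both geometries and energies. For this step the calculation arrives at a 15.0 kcal/mol barrier. The blind guess of 13.0 kcal/mol for the barrier lies 2.0 kcal/mol under the calculated value. Only one starting arrangement and conformer of the partners was followed.

What energy separates the two sides of the step? This step has a reaction energy of -1.3 kcal/mol, between the path's two minima.

How do the bonds around the new one look in the three pictures? The computation shows C8-C6 of length 1.33 Å at the reactant end of the path, C7-C9 measuring 1.36 Å at the start of the path and C9-C2 measuring 1.42 Å at the path's reactant end. Next come C8-C6 measuring 1.38 Å in the transition state, C7-C9 measuring 1.44 Å in the transition structure and C9-C2 measuring 1.35 Å at the saddle point. Then come C8-C6 measuring 1.49 Å at the product end of the path, C7-C9 measuring 1.51 Å at the path's end and C9-C2 measuring 1.34 Å at the path's product end.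

That leaves the new bond itself. The optimised structures have C7-C8 measuring 1.56 Å at the path's end and C7-C8 measuring 2.08 Å in the transition structure. The guess of 2.25 Å for C7-C8 is 0.17 Å longer than the calculated value. The potential aims to copy ωB97M-V with def2-TZVPD.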